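The question is how high the barrier of the step below stands and what its transition state looks like. The forecaster could see the structures, the bonds that change, the level, the medium and what was asked, and it could see no number of the calculation. The step is `O=[c:1]1[o:5][c:4](-c2ccc(-c3ccoc3)s2)[n:9][s:3]1>>O=[C:1]=[O:5].c1cc(-c2ccc([C:4]#[N+:9][S-:3])s2)co1`. As drawn, from left to right, this step is a loss of carbon dioxide from a 1,3,4-oxathiazol-2-one to a nitrile sulfide.

The ring of the reactant holds five atoms: C1, O5, C4, N9 and S3. C1 carries the oxygen outside the ring, and C4 carries a thiophene ring that in turn bears a furan ring. C4-O5 and S3-C1 break, and no bond forms in this step. C1 leaves with both of its oxygens as carbon dioxide, `O=[C:1]=[O:5]`, and C4, N9 and S3 stay on the thiophene ring in `[S-:3][N+:9]#[C:4]c1ccc(-c2ccoc2)s1`. In that product C4-N9 is drawn as a triple bond, and in carbon dioxide C1-O5 is drawn as a double bond.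

The forecaster reasoned that the whole barrier would come from stretching two ring bonds at once and from reorganising the pi system. It thought that both products would be stable closed-shell molecules (mistakenly, as the nitrile sulfide is closed-shell but short-lived) and that carbon dioxide would be a very good leaving fragment. The forecaster concluded that those two points should keep the electronic barrier from climbing high. A difference between the two breaking bonds was also expected. S3-C1 should be long and weak from the start, and sulfur should tolerate the developing negative charge well. The forecaster therefore expected S3-C1 to be the more advanced bond at the transition state. C4-O5 was thought to be a stronger bond with partial double-bond character from conjugation with the ring nitrogen. The forecaster expected it to lag and to lengthen only a little as the carbon-nitrogen bond tightened toward a triple bond. The forecaster pictured S3-C1 largely broken and C4-O5 partly broken at the saddle point, and it concluded that the transition state would be central.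

The calculation locates a saddle point with a single imaginary frequency of 420i cm-1, and the path runs in one stage. Energies come next. Unless something else is named, an energy here is an electronic energy at M06-2X/def2-TZVP on geometries from B3LYP-D3(BJ)/def2-SVP in the gas phase, and a barrier is counted from the minimum at the reactant end of the path. The climb from the ring comes out as a 40.7 kcal/mol barrier in electronic energy above the minimum at the reactant end of the path at M06-2X/def2-TZVP//B3LYP-D3(BJ)/def2-SVP in the gas phase. The blind forecast of 32.0 kcal/mol for the barrier in electronic energy above the minimum at the reactant end of the path at M06-2X/def2-TZVP//B3LYP-D3(BJ)/def2-SVP in the gas phase was 8.7 kcal/mol too low. For the step as a whole the calculation gives a reaction energy in electronic energy between the minima at the two ends of the path at M06-2X/def2-TZVP//B3LYP-D3(BJ)/def2-SVP in the gas phase that comes to 13.3 kcal/mol.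

Geometry is the next part of the answer. On the oxygen side of the ring, the path begins with a C4-O5 distance of 1.37 Å at the reactant end of the path and reaches a C4-O5 distance of 2.04 Å at the transition state. The forecast of 1.85 Å for C4-O5 was 0.19 Å too short. On the sulfur side, the optimised ring has an S3-C1 distance of 1.79 Å at the reactant end of the path, and the saddle structure has an S3-C1 distance of 2.19 Å at the transition state. The forecast of 2.45 Å for S3-C1 was 0.26 Å too long. The motion across the saddle point involves both bonds: C4-O5 makes up 60% of the stretching of the two breaking bonds in the imaginary mode, while S3-C1 makes up 40% of the stretching of the two breaking bonds in the imaginary mode.

The electronic structure of the saddle point remains. By bond order is meant the Wiberg bond order in the IAO basis, by charge the IAO charge, at B3LYP-D3(BJ)/def2-SVP. The two breaking bonds appear there with a C4-O5 bond order of 0.27 at the transition state and an S3-C1 bond order of 0.53. Elsewhere in the ring the saddle structure has a C4-N9 bond order of 2.18 and a C1-O5 bond order of 1.54. The departing carbonyl carbon goes from 0.37 e on C1 at the reactant end of the path to 0.51 e on C1 at the transition state. The ring oxygen that departs with it goes from -0.30 e on O5 at the reactant end of the path to -0.43 e on O5 at the transition state.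

That leaves the shape of the passage through the saddle point. Along the path C4-O5 changes before S3-C1, and at the transition state, C4-O5 is further along than S3-C1. C4-O5 has covered 74% of the way to its product bond order at the transition state, and S3-C1 has covered 49% of the way to its product bond order. The forecast that S3-C1 would be the more advanced bond does not hold. The two breaking bonds have made 61% of their change in bond order on average. The blind forecast that the transition state would be central does not hold: this is a late transition state.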